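I start with the drawn ring. The methyl member is `C[CH:4]1[C:6](=O)[CH2:2][C:7]1=O`, a ring of four carbons with two carbonyl groups facing each other across it. The hydrogen member is `O=[C:7]1[CH2:4][C:6](=O)[CH2:2]1`, the same ring without the methyl group. The carbonyl carbons are C6 and C7. Between them sit C2 and C4. C2 is a methylene in both members. C4 is where the change sits: it carries a methyl group in one member and only hydrogens in the other.

What has to happen? C4-C7 breaks and C2-C6 breaks. The ring falls into two pieces, each a ketene. For the methyl member I write it out: `C[CH:4]1[C:6](=O)[CH2:2][C:7]1=O>>C[CH:4]=[C:6]=O.O=[C:7]=[CH2:2]`. The varied group therefore stands directly on an atom that gives up a bond. I commit to that and move on.

Now the expectation, before any number. The forecaster reasoned that the methyl group would donate electron density into C4 as that carbon flattens toward the new double bond. It reasoned that this should stabilise the transition state against the tetrahedral C4 of the reactant. The forecaster thought that the methyl-bearing ketene would be somewhat more stable, and that part of this would already be felt at a product-like saddle point. It also expected the methyl group to make the reactant ring a little less comfortable. Both effects would point the same way, and the forecaster judged that neither would be large.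

I need a convention for the energies: unless something else is named, an energy here is an electronic energy at ωB97M-V/def2-TZVP on geometries from B3LYP-D3(BJ)/def2-SVP in the gas phase, and a barrier is counted from the minimum at the reactant end of the path. Which member, then? The blind forecast that the methyl member would have the lower barrier holds: the barrier in electronic energy above the minimum at the reactant end of the path at ωB97M-V/def2-TZVP//B3LYP-D3(BJ)/def2-SVP in the gas phase for the methyl member, 44.7 kcal/mol, is lower than that for the hydrogen member, 46.1 kcal/mol. On the size of the difference, the blind forecast of 2.0 kcal/mol for the gap by which the methyl member would lie below the other, both barriers taken in electronic energy above the minimum at the reactant end of the path at ωB97M-V/def2-TZVP//B3LYP-D3(BJ)/def2-SVP in the gas phase, came out 0.6 kcal/mol too large, which counts as a hit. Said directly, the barrier in electronic energy above the minimum at the reactant end of the path at ωB97M-V/def2-TZVP//B3LYP-D3(BJ)/def2-SVP in the gas phase of the methyl member lies 1.4 kcal/mol below that of the hydrogen member.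

Next I go into the saddle points. The reacting atoms form a ring of four atoms there in both members. A word on terms: by bond order is meant the Wiberg bond order in the IAO basis, at B3LYP-D3(BJ)/def2-SVP. The methyl group stands on C4. I ask about C4-C7 against its partner bond. In the calculation, C2-C6 is further along than C4-C7 at the transition state of the methyl member. Then the parent ring: at the transition state of the hydrogen member, C2-C6 is further along than C4-C7. Side by side, the two members are about the same in the mean share of their change in bond order that the two breaking bonds have made, the share of its change in bond order that C4-C7 has made, the share of its change in bond order that C2-C6 has made and the synchronicity, all at the transition state. As for the place on the path, the transition state is central in both members.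

Where does the step end? The reaction energy in electronic energy between the minima at the two ends of the path at ωB97M-V/def2-TZVP//B3LYP-D3(BJ)/def2-SVP in the gas phase for the hydrogen member, 21.2 kcal/mol, is lower than that for the methyl member, 23.7 kcal/mol. At this level, with each member counted from its own ring, the guess that the methyl-bearing ketene would be more stable does not hold.

One more look, at the level of the geometries themselves. The methyl ring shows a barrier for the methyl member of 41.4 kcal/mol in electronic energy above the minimum at the reactant end of the path at B3LYP-D3(BJ)/def2-SVP in the gas phase. The parent ring shows a barrier for the hydrogen member of 43.1 kcal/mol in electronic energy above the minimum at the reactant end of the path at B3LYP-D3(BJ)/def2-SVP in the gas phase.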